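`O=C[C:6]([CH:2]=[CH2:4])=[CH2:9].CN(C)C(=O)C[CH:7]=[O:8]`

One group differs, and I start there: the substituent on C6 is formyl in one member and methyl in the other. Everything else stays the same. I write the formyl reaction down: `O=C[C:6]([CH:2]=[CH2:4])=[CH2:9].CN(C)C(=O)C[CH:7]=[O:8]>>CN(C)C(=O)C[C@H:7]1[CH2:4][CH:2]=[C:6](C=O)[CH2:9][O:8]1`. Then the methyl reaction: `C[C:6]([CH:2]=[CH2:4])=[CH2:9].CN(C)C(=O)C[CH:7]=[O:8]>>CN(C)C(=O)C[C@@H:7]1[CH2:4][CH:2]=[C:6](C)[CH2:9][O:8]1`.

Now I read the drawings. The diene carries C4 at one end and C9 at the other. The partner is the same in both reactions, an aldehyde with C7 and O8 that also carries a dimethylamide group. Two bonds form: C4-C7 and C9-O8. C7-O8 drops to a single bond. C4-C2 and C6-C9 drop to single bonds as well, and C2-C6 rises to a double bond. The product holds a ring of six atoms: C7, C4, C2, C6, C9 and O8.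

Where does the group sit? C6 forms neither new bond. It stands right next to C9, one end of C9-O8. C4 lies two bonds away from C6. I fix that position before going on.

That leaves me with open questions. What does the swap do to the barrier? What happens at C9 and O8? What happens at C4-C7? Where does the step end?

I take the barrier now. Energies are given in electronic energy at ωB97M-V/def2-TZVP//B3LYP-D3(BJ)/def2-SVP in the gas phase and a barrier is counted from the separated molecules, unless something else is named. For this pair, going from the methyl member to the formyl member lowers the barrier in electronic energy above the separated molecules at ωB97M-V/def2-TZVP//B3LYP-D3(BJ)/def2-SVP in the gas phase by 5.4 kcal/mol, from 25.1 kcal/mol to 19.7 kcal/mol.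

Next I look at each transition state. In both, the reacting atoms form a ring of six atoms, and the shape is exo. The bond orders are of Wiberg's kind, in the IAO basis and the charges are IAO charges, at B3LYP-D3(BJ)/def2-SVP. I begin with C9-O8, the new bond next to the group. C9-O8 has covered 35% of the way to its product bond order at the transition state of the methyl member. Beside that, C9-O8 has covered 40% of the way to its product bond order at the transition state of the formyl member.

That bond has two ends, and I check each in turn. I begin with the carbon end. The charge on C9 at the transition state of the formyl member, -0.11 e, is more positive than that at the transition state of the methyl member, -0.14 e. Now the oxygen end. The charge on O8 at the transition state of the formyl member, -0.44 e, is more positive than that at the transition state of the methyl member, -0.47 e.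

I move on to the other new bond, C4-C7. The two members are about the same in the share of its change in bond order that C4-C7 has made, the charge on C4 and the charge on C7, all at the transition state.

Where on the path does each saddle point stand? The transition state is central in both members.

Now the end of the step, the ring with its C2-C6 double bond. The reaction energy in electronic energy between the separate, relaxed molecules of the two sides at ωB97M-V/def2-TZVP//B3LYP-D3(BJ)/def2-SVP in the gas phase for the formyl member, -33.2 kcal/mol, is lower than that for the methyl member, -28.7 kcal/mol.

One check remains, on the geometries' own level. The barrier in electronic energy above the separated molecules at B3LYP-D3(BJ)/def2-SVP in the gas phase for the methyl member, 18.1 kcal/mol, is higher than that for the formyl member, 13.4 kcal/mol.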